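How high is the barrier for `C/[N+:5]([O-:1])=[CH:2]/c1ccccc1F.C[C:6]1=[CH:8]C1>>C[N:5]1[O:1][C@:6]2(C)C[C@@H:8]2[C@H:2]1c1ccccc1F`, and what does each level of theory give for it?

Let us begin with the bonds. Two new bonds have to be made: C2-C8 forms between the dipole's carbon and the ring carbon C8, and O1-C6 forms between the oxygen and the methyl-bearing ring carbon C6. Nothing has to break outright, but C2-N5 drops to a single bond, and C8-C6 drops to a single bond as well. Now read the rest of the drawing: N5 keeps its methyl group, C2 keeps the fluorophenyl ring, and the product holds a new five-membered ring of N5, O1, C6, C8 and C2, which shares C8-C6 with the three-membered ring.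

The step drawn here, read from left to right, is a 1,3-dipolar cycloaddition of a nitrone to an alkene. The ring that holds the reacting double bond sits under the dipole's middle atom, and the group on that ring's reacting carbon points away from that atom.

The saddle point and the minima on both sides were optimised at B3LYP-D3(BJ)/def2-SVP, and every other level here is a single point on those geometries. At the saddle point the reacting atoms form a ring of five atoms. Two questions are open, and we can take them in turn. What does each level give for the barrier and the reaction energy? How large is the shift of each other level against the geometry's own?

Unless something else is named, barriers are counted from the separated molecules and given in electronic energy, in the gas phase, at B3LYP-D3(BJ)/def2-SVP. The calculation places the saddle point at a barrier of 5.1 kcal/mol in electronic energy above the separated molecules at B3LYP-D3(BJ)/def2-SVP in the gas phase. Next comes a barrier of 9.3 kcal/mol in electronic energy above the separated molecules at ωB97M-V/def2-TZVP//B3LYP-D3(BJ)/def2-SVP in the gas phase. The remaining single point yields a barrier of 10.3 kcal/mol in electronic energy above the separated molecules at ωB97X-D/6-311+G(d,p)//B3LYP-D3(BJ)/def2-SVP in the gas phase.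

Now the reaction energies, in the same sequence. The optimised structures give a -48.0 kcal/mol reaction energy in electronic energy between the separate, relaxed molecules of the two sides at B3LYP-D3(BJ)/def2-SVP in the gas phase. Next stands a -54.3 kcal/mol reaction energy in electronic energy between the separate, relaxed molecules of the two sides at ωB97M-V/def2-TZVP//B3LYP-D3(BJ)/def2-SVP in the gas phase. The remaining single point yields a -51.8 kcal/mol reaction energy in electronic energy between the separate, relaxed molecules of the two sides at ωB97X-D/6-311+G(d,p)//B3LYP-D3(BJ)/def2-SVP in the gas phase.

That leaves the shifts in the barrier, which you asked about in effect when you asked about the levels. Set against B3LYP-D3(BJ)/def2-SVP, ωB97M-V/def2-TZVP//B3LYP-D3(BJ)/def2-SVP raises the barrier, counted from the separated molecules, by 4.2 kcal/mol; both barriers are in electronic energy in the gas phase. For the remaining single point, set against B3LYP-D3(BJ)/def2-SVP, ωB97X-D/6-311+G(d,p)//B3LYP-D3(BJ)/def2-SVP raises the barrier, counted from the separated molecules, by 5.2 kcal/mol; both barriers are in electronic energy in the gas phase.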